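`C[C:7]1(C)[CH:5]=[C:1](c2ccco2)[CH:8]=[CH:6][S:4]1`

Two methyl groups sit on C7 of `C[C:7]1(C)[CH:5]=[C:1](c2ccco2)[CH:8]=[CH:6][S:4]1`, the ring carbon bonded to S4, and a furan ring sits on C1, joined through its carbon next to oxygen. The reactant is a six-membered ring with one sulfur atom and five carbon atoms. The step as drawn is `C[C:7]1(C)[CH:5]=[C:1](c2ccco2)[CH:8]=[CH:6][S:4]1>>C[C:7](C)=[CH:5]/[C:1](c1ccco1)=[CH:8]\[CH:6]=[S:4]`. As drawn, from left to right, this step is a six-electron ring opening of a 2H-thiopyran, in which the bond from sulfur to the saturated ring carbon breaks, to an open-chain thiocarbonyl compound with a cis middle double bond. The product `C[C:7](C)=[CH:5]/[C:1](=[CH:8]\[CH:6]=[S:4])c1ccco1` is an open chain that runs S4, C6, C8, C1, C5, C7. S4-C7 breaks, and no bond forms between atoms that are unbonded in the reactant. The two double bonds of the ring are C5-C1 and C8-C6, and each drops to a single bond. C7-C5 rises to a double bond, C1-C8 rises to a double bond, and S4-C6 rises to a double bond. Along the open chain, the three double bonds alternate with the two single bonds. One end of the chain is a thioaldehyde group: C6 bears one hydrogen, and S4 is bonded to C6 alone. The other end is C7, an alkene carbon that bears no hydrogen. C5 and C8 each bear one hydrogen, and C1 bears none. Both reaction energies are differences between the reactant and the product, each at its lowest located minimum, product side less reactant side; in this class one molecule becomes another; the level is B3LYP-D3(BJ)/def2-SVP in the gas phase, for geometries and harmonic frequencies too. A correction of -0.9 kcal/mol leads from this step's reaction energy of 11.6 kcal/mol in electronic energy to 10.7 kcal/mol with zero-point energy. Zero-point energy is what vibrations hold even at absolute zero; the number of molecules stays the same, so no free motion is traded for vibration: the correction comes from vibrations that have grown stiffer or softer. Class aside, over 14,077 computed steps in which one molecule becomes another, none larger than 26 non-hydrogen atoms, the median correction is 0.0 kcal/mol, four in five from -0.9 kcal/mol to +1.8 kcal/mol; so a step of no known class is estimated by its electronic reaction energy unchanged, with 1.8 kcal/mol as the margin. The 290 steps counted for this class have their median correction at -1.0 kcal/mol, and four in five of the corrections lie between -1.2 kcal/mol and -0.8 kcal/mol; this step's own correction lies inside that range. For a further step of the class: take 1.0 kcal/mol off its electronic reaction energy to obtain the one with zero-point energy; margin 0.2 kcal/mol, as far as that range reaches from the median; the margins told here describe the correction's spread, not the reaction energy's accuracy. Here the rule by the count of molecules leaves 11.6 kcal/mol as it stands, and the calculation gives 10.7 kcal/mol: a gap of 0.9 kcal/mol, inside that rule's margin of 1.8 kcal/mol. With the class known, 11.6 kcal/mol less 1.0 kcal/mol comes to 10.6 kcal/mol, which leaves 0.1 kcal/mol to the computed 10.7 kcal/mol, inside the class's margin of 0.2 kcal/mol; the nearer estimate is the class's.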